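On the left of `N#CC[C:2]#[N+:3][S-:5].C/[CH:9]=[N:6]/c1ccc([N+](=O)[O-])cc1>>C[C@@H:9]1[C:2](CC#N)=[N:3][S:5][N:6]1c1ccc([N+](=O)[O-])cc1`, C2 carries a cyanomethyl group and a triple bond to N3, which in turn bears S5; the formal plus charge stands on N3 and the formal minus charge on S5. In the other molecule, C9 carries a methyl group and a hydrogen, N6 carries a para-nitrophenyl ring, and a double bond joins C9 to N6. Going to the right, two bonds form, C2-C9 and S5-N6. C9-N6 drops to a single bond, and C2-N3 drops to a double bond. The product holds a five-membered ring. As drawn, from left to right, this step is a 1,3-dipolar cycloaddition of a nitrile sulfide to an imine. This way round is one of two ways in which these two partners could add; calculation alone does not settle which way such partners take in an experiment.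

How high is the barrier of this step? And once a height is named, which kind of energy does it belong to, and from which point on the path is it counted? Unless something else is named, barriers are counted from the separated molecules and given in electronic energy, in the gas phase, at ωB97M-V/def2-TZVP//B3LYP-D3(BJ)/def2-SVP. On that footing the step has a 14.6 kcal/mol barrier at ωB97M-V/def2-TZVP//B3LYP-D3(BJ)/def2-SVP in the gas phase, in electronic energy, above the separated molecules.

Electronic energy is only the bottom of a ladder of kinds of energy. Zero-point energy is the vibrational energy that a molecule retains even in its vibrational ground state. One rung on, the step has a 15.5 kcal/mol barrier at ωB97M-V/def2-TZVP//B3LYP-D3(BJ)/def2-SVP in the gas phase, in electronic energy with zero-point energy, above the separated molecules. The barrier, counted from the separated molecules, moves by 0.9 kcal/mol when electronic energy with zero-point energy takes the place of electronic energy at B3LYP-D3(BJ)/def2-SVP in the gas phase: the two values count as about the same. The next rung carries a 15.0 kcal/mol barrier at ωB97M-V/def2-TZVP//B3LYP-D3(BJ)/def2-SVP in the gas phase, in enthalpy, above the separated molecules. The barrier, counted from the separated molecules, moves by 0.4 kcal/mol when enthalpy takes the place of electronic energy at B3LYP-D3(BJ)/def2-SVP in the gas phase: the two values count as about the same. Free energy comes next, and here the step has a 27.3 kcal/mol barrier at ωB97M-V/def2-TZVP//B3LYP-D3(BJ)/def2-SVP in the gas phase, in free energy (harmonic, 1 atm), above the separated molecules. The barrier, counted from the separated molecules, rises by 12.7 kcal/mol when free energy (harmonic, 1 atm) takes the place of electronic energy at B3LYP-D3(BJ)/def2-SVP in the gas phase. The treatment of low modes is the next choice, and it gives the step a 29.1 kcal/mol barrier at ωB97M-V/def2-TZVP//B3LYP-D3(BJ)/def2-SVP in the gas phase, in free energy (low modes after Grimme, 1 atm), above the separated molecules. A change of standard state brings a 25.4 kcal/mol barrier at ωB97M-V/def2-TZVP//B3LYP-D3(BJ)/def2-SVP in the gas phase, in free energy (harmonic, 1 M), above the separated molecules. Applied to the treatment of low modes, that change brings a 27.2 kcal/mol barrier at ωB97M-V/def2-TZVP//B3LYP-D3(BJ)/def2-SVP in the gas phase, in free energy (low modes after Grimme, 1 M), above the separated molecules.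

All of these barriers start from the separated molecules. The two partners also form a complex, and this minimum at the reactant end of the path is a starting point of its own. From there the step has a 24.0 kcal/mol barrier at ωB97M-V/def2-TZVP//B3LYP-D3(BJ)/def2-SVP in the gas phase, in electronic energy, above the complex of the two partners. For free energy, the step has a 24.8 kcal/mol barrier at ωB97M-V/def2-TZVP//B3LYP-D3(BJ)/def2-SVP in the gas phase, in free energy (low modes after Grimme, 1 M), above the complex of the two partners. How far apart do the two zeros lie? Counted from the complex of the two partners the barrier in electronic energy at B3LYP-D3(BJ)/def2-SVP in the gas phase is 11.8 kcal/mol higher than counted from the separated molecules. The depth of the complex is no sharp number here: in a double-zeta basis close partners borrow each other's basis functions, and that lowers both the complex and the transition state by a few kcal/mol against the separated molecules.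

Where does the step lead? The step shows a reaction energy of -21.9 kcal/mol at B3LYP-D3(BJ)/def2-SVP in the gas phase, in electronic energy, between the minima at the two ends of the path. The step has a reaction energy of -31.2 kcal/mol at ωB97M-V/def2-TZVP//B3LYP-D3(BJ)/def2-SVP in the gas phase, in electronic energy, between the minima at the two ends of the path.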